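The discussion starts at the reactant end of the path, with the two partners as drawn. One partner is `CC(C)/[CH:5]=[S+:3]/[O-:8]`. Here C5 carries a hydrogen and an isopropyl group and is doubly bonded to S3, and S3 is singly bonded to O8; the formal charges are plus on S3 and minus on O8. The other partner is `C[C:7](C)=[CH:4]OC(F)(F)F`. Its double bond joins C7, which bears two methyl groups, to C4, which bears a hydrogen and the trifluoromethoxy group. The step as drawn is `CC(C)/[CH:5]=[S+:3]/[O-:8].C[C:7](C)=[CH:4]OC(F)(F)F>>CC(C)[C@H:5]1[S:3][O:8][C:7](C)(C)[C@@H:4]1OC(F)(F)F`. As drawn, from left to right, this step is a 1,3-dipolar cycloaddition of a sulfine (a thiocarbonyl oxide) to an alkene.

Setting the two sides of the drawing against each other gives the bookkeeping. Two bonds form, C5-C4 and O8-C7. C5-S3 drops to a single bond, and C4-C7 drops to a single bond. The product as drawn is a five-membered ring of sulfur, oxygen and three carbons, and it carries no formal charges. In that ring S3 stands between C5 and O8, the isopropyl group on C5 is next to the trifluoromethoxy group on C4, and the two methyl groups on C7 are beside O8. The path discussed is the exo one, with the trifluoromethoxy group as the reference group on the alkene.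

The drawing leaves open the energy along the path and the distances between the atoms that must join. Throughout, the level is B3LYP-D3(BJ)/def2-SVP in the gas phase and the energies are given in electronic energy, unless something else is named; a barrier is counted from the complex of the two partners. The bond orders are of Wiberg's kind, in the IAO basis and the charges are IAO charges. The atoms to look at are C5 and C4, and O8 and C7. Along the computed path, at 1% of the stretch of the path in which the bonds change the electronic energy at B3LYP-D3(BJ)/def2-SVP in the gas phase is 9.6 kcal/mol above the complex of the two partners, with C5-C4 at 2.64 Å (bond order 0.06), O8-C7 at 2.69 Å (0.04).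

Where on this stretch does the transition state lie? The transition state comes at 44% of the stretch of the path in which the bonds change. Judged by how far the bond changes have come, the transition state is early. How high does the energy stand at that point? The calculation gives a barrier in electronic energy above the complex of the two partners at B3LYP-D3(BJ)/def2-SVP in the gas phase that comes to 17.3 kcal/mol. Beside it stands a barrier in electronic energy above the complex of the two partners at ωB97M-V/def2-TZVP//B3LYP-D3(BJ)/def2-SVP in the gas phase that comes to 23.6 kcal/mol. The path runs in one stage.

How far apart do C5 and C4, and O8 and C7, stand on the far side of the barrier? In the calculation, at 99% of the stretch of the path in which the bonds change the electronic energy at B3LYP-D3(BJ)/def2-SVP in the gas phase is 24.7 kcal/mol below the complex of the two partners, with C5-C4 at 1.59 Å (bond order 0.96), O8-C7 at 1.60 Å (0.84). The point at 99% of that stretch is not the path's end: its energy stands 10.3 kcal/mol above the minimum at the product end of the path. The step has a reaction energy in electronic energy between the minima at the two ends of the path at B3LYP-D3(BJ)/def2-SVP in the gas phase that comes to -35.0 kcal/mol. Oxidised sulfur needs a larger basis than def2-SVP. With the geometries unchanged, a better level, ωB97M-V/def2-TZVP, gives this step a reaction energy of -31.3 kcal/mol.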